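In `CO[C:2](=[O:1])[CH-:6][N+:5]#[C:9]c1cc(F)cc(F)c1>>CO[c:2]1[o:1][c:9](-c2cc(F)cc(F)c2)[n:5][cH:6]1`, the reacting chain carries an ester group and an aryl group at its two ends: C2 is the carbonyl carbon of a methyl ester, with O1 as its carbonyl oxygen and a methoxy group on it, and C9 bears a phenyl ring with two fluorine atoms, each meta to the point of attachment. The step drawn here, read from left to right, is a ring closure of a C-acyl nitrile ylide to an oxazole. The reactant, `CO[C:2](=[O:1])[CH-:6][N+:5]#[C:9]c1cc(F)cc(F)c1`, is one molecule with formal charges on two neighbouring atoms: C6, which carries one hydrogen, is drawn with a negative charge, and N5, triply bonded to C9, with a positive charge. The product, `CO[c:2]1[cH:6][n:5][c:9](-c2cc(F)cc(F)c2)[o:1]1`, is one molecule with a five-membered ring and no formal charge. One bond is new on the product side, C9-O1, which joins the carbonyl oxygen to the carbon bearing the aryl group. No bond between the labelled atoms is gone. The new bond closes the sequence O1, C2, C6, N5, C9 on itself, with O1 as the ring oxygen and N5 as the ring nitrogen. Among the bonds that persist, the drawn order changes. With the product ring written in localised double bonds, C2-O1 drops to a single bond. C6-C2 rises to a double bond. C9-N5, drawn triple in the reactant, is drawn double in the product. Both reaction energies are differences between the reactant and the product, each at its lowest located minimum, product side less reactant side; throughout this class one molecule becomes another; a single level serves throughout, B3LYP-D3(BJ)/def2-SVP in the gas phase, for geometries and harmonic frequencies too. This step's reaction energy is -25.1 kcal/mol in electronic energy and -23.0 kcal/mol with zero-point energy: a correction of +2.1 kcal/mol. Zero-point energy is what vibrations hold even at absolute zero, and the correction is its change from the reactant side to the product side; as many molecules leave as entered, and what changes is how stiff the vibrations are. Leaving the class aside and counting all 17,607 computed steps in which one molecule becomes another, none larger than 26 non-hydrogen atoms, the correction has a median of 0.0 kcal/mol, and four in five lie between -0.9 kcal/mol and +1.9 kcal/mol; for any such step of a class not counted here the rule by the count of molecules lets the electronic reaction energy stand as the estimate; margin 1.9 kcal/mol. Among 54 counted steps of this class the median correction is +2.2 kcal/mol; +1.8 kcal/mol to +2.5 kcal/mol holds four in five; the step told here stands inside that range. The class's rule gives a further step's reaction energy with zero-point energy as its electronic reaction energy plus 2.2 kcal/mol, and its margin is 0.4 kcal/mol (how far that range reaches from its median: at least four in five of the counted steps stay within that margin); a margin here is on the correction alone, not on the reaction energy's own accuracy. Worked on this step, the rule by the count of molecules keeps -25.1 kcal/mol; the calculation has -23.0 kcal/mol; the two lie 2.1 kcal/mol apart, outside the count's margin of 1.9 kcal/mol. With the class known, -25.1 kcal/mol plus 2.2 kcal/mol comes to -22.9 kcal/mol, which leaves 0.1 kcal/mol to the computed -23.0 kcal/mol, inside the class's margin of 0.4 kcal/mol; the nearer estimate is the class's. B3LYP-D3(BJ)/def2-SVP puts this step's electronic reaction energy too high: on the same geometries ωB97M-V/def2-TZVP gives -32.5 kcal/mol.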